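Begin with what sits on the reacting atoms, and take the step as it is drawn: `COC(=O)Oc1cccc([C:7]#[N+:5][S-:8])c1.Br[C:4]#[CH:1]>>COC(=O)Oc1cccc(-[c:7]2[n:5][s:8][cH:1][c:4]2Br)c1`. What does C7 carry? An aryl ring, and on that ring, meta to C7, a methyl carbonate group joined through oxygen. C7 opens a chain of three atoms, C7, N5 and S8, with a triple bond between C7 and N5, a formal plus charge on N5 and a formal minus charge on S8. S8 carries nothing further: it is the terminal atom of the chain. And the other partner? It is bromoacetylene, two carbons joined by a triple bond, with bromine on C4 and hydrogen on C1. The step drawn here, read from left to right, is a 1,3-dipolar cycloaddition of a nitrile sulfide to an alkyne.

Which bonds must form? Two: C7-C4 and S8-C1. Now read them against the groups you have just met. C7-C4 joins the carbon that bears the aryl ring to the carbon that bears bromine. S8-C1 joins the terminal sulfur to the carbon that bears hydrogen.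

What becomes of the triple bonds? C7-N5 is drawn triple on the left and stands as a ring bond on the right. C4-C1 is also drawn triple on the left and stands as a ring bond on the right. Does any atom leave? None does: N5 stays bonded to C7 and S8, C4 stays bonded to C1, and bromine stays on C4.

What do you have at the end? The new ring of the product has five members. Walk round it: C7, N5, S8, C1, C4, then back to C7. Nitrogen and sulfur stand as neighbours in that ring, and the product is drawn with no formal charges. Bromine sits on C4, next to C7, so the aryl ring and the bromine stand on adjacent ring carbons. Hydrogen sits on C1, next to S8. The methyl carbonate group stays where it was, meta on the aryl ring, with none of its bonds among those that change.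

A bond's progress is the share made of its change in Wiberg bond order from end to end of the path; the energies, electronic, in the gas phase, at B3LYP-D3(BJ)/def2-SVP, count from the complex of the two partners. The step has a barrier of 16.4 kcal/mol and a reaction energy of -74.6 kcal/mol. At the saddle point C7-C4 measures 2.40 Å (bond order 0.20) and S8-C1 measures 2.67 Å (bond order 0.25). On the mean the two forming bonds have come 18% of their way at the saddle point; the 205 steps of its class computed alike show a median of 18%, eight of ten between 16% and 20%: this step lies inside that span. Of these steps the half with a reaction energy of -75.4 kcal/mol or under has its saddle points at a median of 17%, the other half at 19%: in this class the bonds have come less far at the saddle points of the more downhill steps; this step is of the less downhill half. Three classes computed alike, in the order of their median reaction energies, each with that median and with the median of how far the bonds have come at its saddle points: this step's class, 205 steps: -75.4 kcal/mol, 18%; a [2+2] cycloaddition of a ketene with an alkene to a cyclobutanone, 53 steps: -28.4 kcal/mol, 41%; a four-electron ring opening of a 1-azetine, 284 steps: -6.2 kcal/mol, 46%. On a next step of this step's class allow for 2 points to either side of the class's median: eight of ten or more of its steps lie within that; less far the more downhill that next step is. B3LYP-D3(BJ)/def2-SVP puts this step's reaction energy too high: on the same geometries ωB97M-V/def2-TZVP gives -83.5 kcal/mol. At ωB97M-V/def2-TZVP the median reaction energy for this step's class would be about -83 kcal/mol in place of -75.4 kcal/mol.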